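Two new bonds have to be made in `C/[CH:3]=[S+:1]/[O-:5].O=C(C1CC1)[CH:8]=[CH2:4]>>C[C@@H:3]1[S:1][O:5][CH2:4][C@@H:8]1C(=O)C1CC1`: C3-C8 and O5-C4. C3-S1 drops to a single bond, and C8-C4 drops to a single bond. S1-O5 is drawn as a single bond on both sides of the arrow. In `C/[CH:3]=[S+:1]/[O-:5]`, C3 carries a methyl group and a hydrogen and is double-bonded to S1; S1 bears a formal positive charge, and O5, bound to S1, a formal negative charge. In `[CH2:4]=[CH:8]C(=O)C1CC1`, C8 carries one hydrogen and the carbonyl carbon of a cyclopropyl ketone, and it is double-bonded to C4, a terminal methylene. The chain C3, S1, O5 brings three atoms and the pair C8, C4 brings two. In `C[C@@H:3]1[S:1][O:5][CH2:4][C@@H:8]1C(=O)C1CC1` they are joined in one ring: C3 to S1, S1 to O5, O5 to C4, C4 to C8, and C8 to C3. The methyl group stays on C3, the cyclopropyl ketone group stays on C8, and the formal charges are gone.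

As drawn, from left to right, this step is a 1,3-dipolar cycloaddition of a sulfine (a thiocarbonyl oxide) to an alkene.

The drawings leave open how the reaction runs. Where on the path does the transition state lie? How far have the bond changes come there? How high is the barrier? Do the two new bonds change together or one after the other?

To follow the path, energies need a convention: the level is B3LYP-D3(BJ)/def2-SVP in the gas phase and the energies are given in electronic energy, unless something else is named; a barrier is counted from the complex of the two partners. Charges are IAO charges and bond orders are Wiberg bond orders in the IAO basis. The pairs to watch are C3 with C8 and O5 with C4. At 2% of the stretch of the path in which the bonds change the electronic energy at B3LYP-D3(BJ)/def2-SVP in the gas phase is 3.4 kcal/mol above the complex of the two partners, with C3-C8 at 2.81 Å (bond order 0.04), O5-C4 at 2.49 Å (0.09).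

The next place to look is the saddle point. The transition state lies at 49% of the stretch of the path in which the bonds change. The optimised structure there is endo, with the ketone's carbonyl group s-trans to the reacting C8-C4 double bond, and the reacting atoms form a ring of five atoms. Attention turns to the two new contacts in that structure. At 49% of the stretch of the path in which the bonds change the electronic energy at B3LYP-D3(BJ)/def2-SVP in the gas phase is 12.8 kcal/mol above the complex of the two partners, with C3-C8 at 2.36 Å (bond order 0.31), O5-C4 at 1.95 Å (0.45). How far have the bond changes come at this structure? Judged by how far the bond changes have come, the transition state is early. How high is the barrier at this saddle point? The calculation finds a barrier in electronic energy above the complex of the two partners at B3LYP-D3(BJ)/def2-SVP in the gas phase that comes to 12.8 kcal/mol. Beside it stands a barrier in electronic energy above the complex of the two partners at ωB97M-V/def2-TZVP//B3LYP-D3(BJ)/def2-SVP in the gas phase that comes to 21.1 kcal/mol.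

The remaining question concerns the course of the two new bonds. Along the path the bonds change in one stage. The midpoint of each change can be placed on the same stretch. C3-C8 reaches half of its change at 62% of the stretch of the path in which the bonds change, and O5-C4 reaches half of its change at 52% of that stretch.

The next place to look lies beyond the saddle point, with the same two bonds in view. At 97% of the stretch of the path in which the bonds change the electronic energy at B3LYP-D3(BJ)/def2-SVP in the gas phase is 19.1 kcal/mol below the complex of the two partners, with C3-C8 at 1.77 Å (bond order 0.87), O5-C4 at 1.45 Å (0.94). At 97% of that stretch the path is not yet at its end: the energy there lies 11.8 kcal/mol above the minimum at the product end of the path. The step has a -30.9 kcal/mol reaction energy in electronic energy between the minima at the two ends of the path at B3LYP-D3(BJ)/def2-SVP in the gas phase. The def2-SVP basis is too small for the bonds of oxidised sulfur. B3LYP-D3(BJ)/def2-SVP puts this step's reaction energy too low: on the same geometries ωB97M-V/def2-TZVP gives -26.5 kcal/mol.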